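`C=[C:9]=[N+:6]=[CH-:1].[H][H]`

Two bonds have to be made and one has to be broken: C1-Ha forms, C9-Hb forms, and Hb-Ha breaks. The starting materials are `C=[C:9]=[N+:6]=[CH-:1]` and `[H][H]`, and the product is `C=[CH:9][N:6]=[CH2:1]`. In the heavy-atom partner, C1 is drawn with a negative formal charge and one hydrogen, N6 with a positive formal charge, and C9 as a carbon with a double bond on each side, one to N6 and one to a terminal methylene group. C1 and C9 are both bonded to N6 and have no bond to each other. Each of them takes up one atom of the dihydrogen molecule, Ha going to C1 and Hb going to C9. In the product, C1 is a methylene carbon doubly bonded to N6, the formal charges are gone, and C9 is a vinylic carbon that carries Hb. The reacting atoms C1, N6, C9, Hb and Ha form a ring of five atoms at the transition state.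

The drawing leaves several things open. Where on the path does the transition state lie? How long are the two carbon-hydrogen contacts there, and what remains of the bond between the two hydrogen atoms? Does the cleavage of the dihydrogen molecule go along with the making of the new bonds, or does one event precede the other? And how high is the barrier?

Two conventions are needed to follow the path: by bond order is meant the Wiberg bond order in the IAO basis, by charge the IAO charge, and barriers are counted from the complex of the two partners; unless something else is named they are given in electronic energy, in the gas phase, at B3LYP-D3(BJ)/def2-SVP.

The place to look at on the way from the reactant end is the top of the energy profile, with attention to the two carbon-hydrogen distances and to the separation of the hydrogen atoms. The calculation gives that at 43% of the stretch of the path in which the bonds change the electronic energy at B3LYP-D3(BJ)/def2-SVP in the gas phase is 8.6 kcal/mol above the complex of the two partners, with C1-Ha at 1.87 Å (bond order 0.21), C9-Hb at 1.86 Å (0.20), Hb-Ha at 0.86 Å (0.75). As for the location of the saddle point, the transition state lies at 43% of the stretch of the path in which the bonds change. For the climb itself the calculation gives an 8.6 kcal/mol barrier in electronic energy above the complex of the two partners at B3LYP-D3(BJ)/def2-SVP in the gas phase. With the energy evaluated on the same geometries by the second method, it gives a 10.6 kcal/mol barrier in electronic energy above the complex of the two partners at ωB97M-V/def2-TZVP//B3LYP-D3(BJ)/def2-SVP in the gas phase.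

Beyond the top, the thing to look at is the same set of three contacts on the product side, and the energy that belongs to them. According to the calculation, at 73% of the stretch of the path in which the bonds change the electronic energy at B3LYP-D3(BJ)/def2-SVP in the gas phase is -3.6 kcal/mol above the complex of the two partners, with C1-Ha at 1.54 Å (bond order 0.58), C9-Hb at 1.50 Å (0.58), Hb-Ha at 1.12 Å (0.33).

There remains the question of sequence for the cleavage of the dihydrogen molecule and the attachment of Ha at the formerly anionic carbon. Here the calculation gives that along the path Hb-Ha and C1-Ha change together.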